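The bonds to be made and broken carry their atom labels in the reaction as drawn: `C[CH:9]([OH:6])[CH2:7]C[CH:8]=[O:1]>>C1[CH:8]([OH:1])[CH2:7]1.C[CH:9]=[O:6]`. The class of this step gathers steps that start from one molecule, drawn from two public data sets and recomputed at one level, in each of which, as here, a carbon-carbon bond forms, a hydrogen-oxygen bond forms, a carbon-carbon bond breaks, a hydrogen-oxygen bond breaks, a carbon-oxygen single bond becomes a double bond and a carbon-oxygen double bond becomes a single bond. The sorting looks at the changing bonds and at which of them share an atom, at nothing beyond in the molecule; the members hold up to 10 non-hydrogen atoms.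

The reactant, `C[CH:9]([OH:6])[CH2:7]C[CH:8]=[O:1]`, is an open chain of five carbons with an aldehyde group at one end and a hydroxyl group on the next-to-last carbon at the other. C8 is the aldehyde carbon: it bears one hydrogen and the double bond to O1, and it is joined to an unlabelled methylene. That methylene is joined to C7, itself a methylene, and C7 is joined to C9. C9 bears the hydroxyl oxygen O6, a methyl group and one hydrogen; O6 bears H6. Two bonds form, C8-C7 and O1-H6, and two break, C7-C9 and O6-H6. C9-O6 rises to a double bond, and C8-O1 drops to a single bond. At the saddle point the reacting atoms C8, C7, C9, O6, H6 and O1 form a ring of six atoms. New in `[OH:1][CH:8]1C[CH2:7]1`, cyclopropanol, is a ring of three carbons, closed by C8-C7; C8 now bears a hydroxyl group, O1 with the former H6, and C7 is joined to C8 in place of C9. The other product, `C[CH:9]=[O:6]`, is acetaldehyde, with C9 double-bonded to O6.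

In this class one molecule passes through the saddle point; level, geometries and harmonic frequencies: B3LYP-D3(BJ)/def2-SVP; an ideal gas, 298.15 K, 1 atm; barriers count from the minimum at the reactant end of the path. A Gibbs free energy of activation adds to the electronic barrier the changes in zero-point energy, thermal enthalpy and, times minus the temperature, entropy. This step has an electronic barrier of 61.4 kcal/mol; in free energy it stands at 57.4 kcal/mol: a correction of -4.0 kcal/mol. Counted over 162 of the class's steps, the correction has a median of -2.6 kcal/mol; the middle four fifths reach from -4.0 kcal/mol to -1.5 kcal/mol; the step told here lies at the lower end of that range. The rule to carry over: electronic barrier less 2.6 kcal/mol gives the barrier in free energy, within 1.4 kcal/mol for at least four in five counted steps. 61.4 kcal/mol less 2.6 kcal/mol leaves 58.8 kcal/mol; computed: 57.4 kcal/mol; the gap, 1.4 kcal/mol, lies inside the margin.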